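What sits at the reacting atoms of `C[C:4]#[N+:9][CH2-:2].C[C:6]#[C:5]c1cccc(Cl)c1>>C[C:4]1=[N:9][CH2:2][C:5](c2cccc(Cl)c2)=[C:6]1C`?

The step drawn here, read from left to right, is a 1,3-dipolar cycloaddition of a nitrile ylide to an alkyne.

Which groups flank the reacting atoms of the ylide `[CH2-:2][N+:9]#[C:4]C`? C4 bears a methyl group and is joined by a triple bond to N9, which carries the positive formal charge. N9 is bonded to C2, a methylene end with the negative formal charge.

Which groups sit on the alkyne `C[C:6]#[C:5]c1cccc(Cl)c1`? Its triple bond joins C5 and C6. C6 bears a methyl group. C5 bears a phenyl ring with a chlorine atom meta to the point of attachment.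

Which atoms pair up? C4-C6 forms, joining the two methyl-bearing carbons. C2-C5 forms, joining the methylene end to the aryl-bearing carbon. Two bonds form and none breaks.

What does the product look like? In `C[C:4]1=[N:9][CH2:2][C:5](c2cccc(Cl)c2)=[C:6]1C`, five atoms make up a ring: C4, N9, C2, C5 and C6, in that order. C6-C5 drops to a double bond. The link from C4 to N9 is drawn double, and the formal charges are gone.

A barrier is counted from the separated molecules; the structures are the gas-phase ones throughout, and a solvent model is laid on them in single-point calculations; all barriers rest on electronic energies from B3LYP-D3(BJ)/def2-SVP.

For this step a barrier of 6.0 kcal/mol in the gas phase stands beside one of 6.6 kcal/mol in a conductor-like polarizable continuum model of toluene, a shift of +0.6 kcal/mol with the change of medium.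

Looking at all 305 counted steps of this class, this change of medium moves the barrier by +1.0 kcal/mol in the median; +0.6 kcal/mol to +1.4 kcal/mol covers eight of ten steps; this step, itself counted, lies at the lower edge of that span.

Should a further step of the class come up, add 1.0 kcal/mol to the value in the gas phase, and the result estimates that step's barrier in the conductor-like model of toluene, plus or minus 0.4 kcal/mol, the farthest that the span runs from its median; no error of a continuum model is in that margin, only the spread of the shift.

On the present step 6.0 kcal/mol plus 1.0 kcal/mol comes out at 7.0 kcal/mol, while the conductor-like model of toluene gives 6.6 kcal/mol; the gap, 0.4 kcal/mol, lies inside the margin; the barrier in the gas phase, left as it is, lies 0.6 kcal/mol from the value computed in the conductor-like model of toluene.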